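Look at the board: `C[CH:1]=[N+:2]=[N-:8].C[C:3](C)=[CH:5]C1CCC1>>C[C@H:1]1[N:2]=[N:8][C:3](C)(C)[C@H:5]1C1CCC1`. Let us take the groups one at a time. C1 carries a methyl group and one hydrogen, and it is joined to N2, which in turn is joined to the terminal N8. In the other molecule, C3 carries two methyl groups, while C5 carries one hydrogen and a cyclobutyl group.

As drawn, from left to right, this step is a 1,3-dipolar cycloaddition of a diazo compound to an alkene.

We can read the changes straight off the drawing. C1-C5 forms and N8-C3 forms, while C1-N2 and C5-C3 each drop to a single bond. C1, N2, N8, C3 and C5 then make up a ring of five atoms in the product.

Before any number, let us recall what a forecaster made of these structures. The forecaster reasoned that an alkene with only alkyl groups would be a poor partner for a diazo compound. It thought that the electronic mismatch and the two methyl groups on C3 would raise the barrier. It concluded that the barrier would stand above what an activated alkene would face. The forecaster argued that two sigma bonds would replace a carbon-carbon pi bond and a weak cumulene pi bond. It concluded that the step should be clearly exothermic.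

Now we need a convention: unless something else is named, barriers are counted from the separated molecules and given in electronic energy, in the gas phase, at ωB97M-V/def2-TZVP//B3LYP-D3(BJ)/def2-SVP. On that footing the calculation gives a barrier of 16.9 kcal/mol in electronic energy above the separated molecules at ωB97M-V/def2-TZVP//B3LYP-D3(BJ)/def2-SVP in the gas phase. On the height of the climb, the blind forecast of 21.0 kcal/mol for the barrier in electronic energy above the separated molecules at ωB97M-V/def2-TZVP//B3LYP-D3(BJ)/def2-SVP in the gas phase lies 4.1 kcal/mol over the calculated value.

From where else can we count? The two molecules can also start from the complex that they form. Counted that way, the calculation has a barrier of 21.0 kcal/mol in electronic energy above the complex of the two partners at ωB97M-V/def2-TZVP//B3LYP-D3(BJ)/def2-SVP in the gas phase. For the geometry's own method, counted from the complex of the two partners the barrier in electronic energy at B3LYP-D3(BJ)/def2-SVP in the gas phase is 5.5 kcal/mol higher than counted from the separated molecules. One caution: in a basis of this size each partner borrows the other's basis functions once the two are close, which lowers the complex and the transition state by a few kcal/mol against the separated molecules (basis-set superposition).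

Let us leave the zero alone and turn to the methods, keeping one set of structures throughout.

On the geometries optimised at B3LYP-D3(BJ)/def2-SVP, the saddle point's and those of the minima on both sides, the barrier in electronic energy above the separated molecules in the gas phase comes to 13.3 kcal/mol at B3LYP-D3(BJ)/def2-SVP, 13.3 kcal/mol at PBE0-D3(BJ)/def2-SVP, 15.5 kcal/mol at PBE0-D3(BJ)/def2-TZVP and 16.9 kcal/mol at ωB97M-V/def2-TZVP. Let us walk along that row one move at a time. From B3LYP-D3(BJ)/def2-SVP to PBE0-D3(BJ)/def2-SVP//B3LYP-D3(BJ)/def2-SVP the barrier, counted from the separated molecules, moves by 0.0 kcal/mol: the two values count as about the same; both barriers are in electronic energy in the gas phase. The next move changes the basis as well. From B3LYP-D3(BJ)/def2-SVP to PBE0-D3(BJ)/def2-TZVP//B3LYP-D3(BJ)/def2-SVP the barrier, counted from the separated molecules, rises by 2.2 kcal/mol; both barriers are in electronic energy in the gas phase.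

Last, we ask where the step leads. The step delivers a reaction energy of -41.7 kcal/mol in electronic energy between the separate, relaxed molecules of the two sides at ωB97M-V/def2-TZVP//B3LYP-D3(BJ)/def2-SVP in the gas phase. The path itself shows a reaction energy of -37.7 kcal/mol in electronic energy between the minima at the two ends of the path at ωB97M-V/def2-TZVP//B3LYP-D3(BJ)/def2-SVP in the gas phase. The calculation also records a reaction energy of -29.1 kcal/mol in electronic energy between the minima at the two ends of the path at B3LYP-D3(BJ)/def2-SVP in the gas phase. The blind forecast of -31.0 kcal/mol for the reaction energy in electronic energy between the separate, relaxed molecules of the two sides at ωB97M-V/def2-TZVP//B3LYP-D3(BJ)/def2-SVP in the gas phase lies 10.7 kcal/mol over the calculated value.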